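`c1ccc(O[C@H:8]2[CH:3]=[CH:5][S:4]2)cc1`

Which of the bonds S4-C8, S4-C5, C5-C3 and C3-C8 have to be made or broken in `c1ccc(O[C@H:8]2[CH:3]=[CH:5][S:4]2)cc1>>c1ccc(O/[CH:8]=[CH:3]/[CH:5]=[S:4])cc1`?

As drawn, from left to right, this step is a four-electron ring opening of a 2H-thiete.

What does the reactant look like? In `[CH:5]1=[CH:3][C@H:8](Oc2ccccc2)[S:4]1`, the atoms S4, C5, C3 and C8 make up a four-membered ring. C3 and C5 share the double bond of that ring, and S4 is joined to C5 and C8 by single bonds. C8 is the saturated ring carbon, a stereocentre as drawn, and bears one hydrogen and the oxygen of a phenoxy group.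

Which bond is lost? S4-C8 breaks, and this opens the ring. No new pair of atoms becomes bonded.

What is new in the product `[S:4]=[CH:5]/[CH:3]=[CH:8]/Oc1ccccc1`? S4-C5 rises to a double bond, C3-C8 rises to a double bond, and C5-C3 drops to a single bond. S4 is now a terminal sulfur on C5, and C8 bears the phenoxy oxygen on a carbon-carbon double bond, drawn trans to C5.

Both barriers are electronic energies in the gas phase, counted from the reactant at its lowest located minimum, on geometries from B3LYP-D3(BJ)/def2-SVP.

At B3LYP/def2-SVP this step's barrier is 8.6 kcal/mol, at B3LYP-D3(BJ)/def2-SVP 7.8 kcal/mol: a move by -0.8 kcal/mol.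

In its class the 106 steps computed alike have a median move of +0.2 kcal/mol; the middle eight tenths reach from -0.5 kcal/mol to +0.7 kcal/mol: this step lies under the lower end of that span.

At +0.2 kcal/mol the class's median move adds little, so the allowance matters most; for a next step of this class computed alike, add the class's median to its barrier at B3LYP/def2-SVP and allow 0.7 kcal/mol either way for the barrier at B3LYP-D3(BJ)/def2-SVP: no fewer than eight of ten counted steps lay within the allowance.

The bare distance between this step's two barriers is 0.8 kcal/mol; the sum comes to 8.8 kcal/mol with the median, 1.0 kcal/mol away: outside the allowance; for this one step adding the median widens the miss.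

This step belongs to the 106 steps counted.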